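`COc1cccc([C:9]2=[C:3](Cl)[CH2:6][O:4][C:5](=O)[CH2:8]2)c1>>COc1cccc([C:9]([C:3](Cl)=[CH2:6])=[CH2:8])c1.O=[C:5]=[O:4]`

`CO[C:9]1=[C:3](Cl)[CH2:6][O:4][C:5](=O)[CH2:8]1>>CO[C:9]([C:3](Cl)=[CH2:6])=[CH2:8].O=[C:5]=[O:4]`

Taken from left to right as drawn, each of the two reactions is a retro-hetero-Diels-Alder loss of carbon dioxide from a 3,6-dihydro-2-pyranone to a diene.

The 3-methoxyphenyl member and the methoxy member both start from a six-membered ring with an ester built into it, and both end as an open-chain diene and a molecule of carbon dioxide. On the left-hand side, the ring runs through C9, C3, C6, O4, C5 and C8 and back to C9, with a chlorine on C3, a carbonyl oxygen on C5 and the ring double bond at C9-C3. On the right-hand side, C5 stands with O4 and the carbonyl oxygen in carbon dioxide, and the diene is the chain C8, C9, C3, C6, with methylene ends at C8 and C6. Two bonds break: C8-C5 and C6-O4. C8-C9, C3-C6 and O4-C5 each rise to a double bond, and C9-C3 drops to a single bond.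

The one group changed between the members sits on C9 on both sides, and C9 is itself an atom whose bonds change. In the methoxy member, the oxygen of the methoxy group is bonded directly to C9. In the 3-methoxyphenyl member, C9 bears a benzene ring through a ring carbon, and that ring has its methoxy group on the carbon two bonds away from the point of attachment.

Gas phase and electronic energy are common to the four reaction energies; lower means more negative or less positive, and a lower member is named only where the two differ by more than 1.0 kcal/mol; reactants and products keep the structures optimised at B3LYP-D3(BJ)/def2-SVP, at whichever level their energy is computed; one definition serves both members: right-hand side less left-hand side, taken between the separate, relaxed molecules of the two sides.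

The 3-methoxyphenyl member has a reaction energy of 3.5 kcal/mol at B3LYP-D3(BJ)/def2-SVP, the methoxy member one of -1.4 kcal/mol: the methoxy member is lower in reaction energy by 4.9 kcal/mol.

At B3LYP-D3(BJ)/def2-TZVP, -3.3 kcal/mol is computed as the reaction energy of the 3-methoxyphenyl member, -7.8 kcal/mol as that of the methoxy member; the two differ by 4.5 kcal/mol, with the methoxy member the lower.

Subtracting the 3-methoxyphenyl member's reaction energy from the methoxy member's gives the energy of a formal exchange: the methoxy member's reaction forwards, the 3-methoxyphenyl member's backwards.

The shifts from B3LYP-D3(BJ)/def2-SVP to B3LYP-D3(BJ)/def2-TZVP are -6.8 kcal/mol (the 3-methoxyphenyl member) and -6.4 kcal/mol (the methoxy member); the difference reads -4.9 kcal/mol at B3LYP-D3(BJ)/def2-SVP and -4.5 kcal/mol at B3LYP-D3(BJ)/def2-TZVP and so changes by 0.4 kcal/mol.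

Within the class (388 counted pairs from 307 reactions), the median sizes are 6.6 kcal/mol for the shift of a reaction energy and 0.3 kcal/mol for the change of a difference; in eight pairs out of ten the change stays at 0.8 kcal/mol or less; 286 pairs can be ranked at B3LYP-D3(BJ)/def2-SVP, and at B3LYP-D3(BJ)/def2-TZVP the ranking is unchanged in 260, reversed in none and lost, as too close, in 26; the pairs counted for the class include this pair.

Given a further pair from this class, no correction is applied: the difference at B3LYP-D3(BJ)/def2-SVP is taken over at B3LYP-D3(BJ)/def2-TZVP, and eight times out of ten that misses by 0.8 kcal/mol or less; the lower member stays the lower in 260 of 286 pairs that can be ranked; one reaction energy alone shifts by 6.6 kcal/mol in the median, at least double the 0.3 kcal/mol of a difference; the accuracy of either level is not what these counts test.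

Held against that rule, this pair's difference changes by 0.4 kcal/mol, within the rule's 0.8 kcal/mol; and the methoxy member keeps the lower reaction energy from B3LYP-D3(BJ)/def2-SVP to B3LYP-D3(BJ)/def2-TZVP.

How often such an estimate holds was counted on some computed cases of the class; for further cases it may hold less often.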